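Start with the drawing, and with the groups at its labelled atoms: `COC(=O)[C@@]1(CO)C[C@:4]2(C)[N:8]=[CH:7][C@H:6]1[N:5]=[N:3]2>>COC(=O)[C@@]1(CO)C[C:4](C)=[N:8][CH:7]=[CH:6]1.[N:5]#[N:3]`. The step drawn here, read from left to right, is a retro-Diels-Alder loss of dinitrogen from the bridged adduct of an azine and an alkene or allene. What sits on C4? A methyl group, beside its ring bonds to N3 and N8. And on C6? One hydrogen, beside its bond to N5, and the neighbouring ring carbon carries both the methyl ester and the hydroxymethyl group. You are looking at a bridged bicycle on the left, with C4 and C6 as its bridgeheads and three bridges of two atoms each between them. One bridge is N3 and N5, joined by a double bond. A second is N8 and C7, also joined by a double bond. The third is a methylene group and the ester-bearing carbon. Which bonds are gone on the right? C4-N3 breaks, and N5-C6 breaks. N3 and N5 now stand alone as dinitrogen, the small product, with N3-N5 drawn as a triple bond. And what is new in the other product? You will find no pair of atoms joined there that was apart on the left; what is new is where the double bonds stand. C4-N8 rises to a double bond, C7-N8 drops to a single bond, and C6-C7 rises to a double bond. C4 and C6 are both drawn as stereocentres on the left; on the right neither is. What remains beside dinitrogen is a single ring of six atoms, one of them nitrogen. The two reaction energies told here are taken between the separate, relaxed molecules of the two sides, as the product side's energy less the reactant side's; in this class one molecule becomes two; the level is B3LYP-D3(BJ)/def2-SVP in the gas phase, for geometries and harmonic frequencies too; free energies are for ideal gases at 298.15 K, each species at 1 atm. The correction of this step is -15.5 kcal/mol: its reaction energy is -32.8 kcal/mol in electronic energy and -48.3 kcal/mol in free energy. One molecule ends as two, so vibration has turned into free motion: the entropy term alone comes to -13.3 kcal/mol; the rest of the correction, -2.2 kcal/mol, is zero-point energy and thermal enthalpy. Leaving the class aside and counting all 8,144 computed steps in which one molecule becomes two, none larger than 24 non-hydrogen atoms, -15.1 kcal/mol is the median correction, and from -17.1 kcal/mol to -13.3 kcal/mol lie four in five; for a similar step of a class not counted here: take 15.1 kcal/mol off its electronic reaction energy; margin 2.0 kcal/mol. That margin comes from the steps counted, most of which lose a small molecule, and does not hold for every class: many steps that split a molecule take off about 18 kcal/mol. Among 538 counted steps of this class the median correction is -15.3 kcal/mol; -15.8 kcal/mol to -14.9 kcal/mol holds four in five; the step told here stands inside that range. Knowing the class sharpens the estimate: take 15.3 kcal/mol off the electronic reaction energy of a further step to reach the one in free energy, margin 0.5 kcal/mol, that range's farthest reach from its median; neither margin says how accurate a reaction energy is at this level: each measures the spread of the correction. On this step the coarser rule gives -47.9 kcal/mol against -48.3 kcal/mol computed: 0.4 kcal/mol apart, inside the coarser rule's margin of 2.0 kcal/mol. The class's rule on this step: -32.8 kcal/mol less 15.3 kcal/mol gives -48.1 kcal/mol, 0.2 kcal/mol from the computed -48.3 kcal/mol, inside the class's margin of 0.5 kcal/mol; on this step the class's rule is the closer of the two.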